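A: Start with the substrate, `N#Cc1cccc([C:3]2=[C:10](Cl)[C:8](=[O:7])[C:6](=[O:4])[O:1]2)c1`. C3 carries a phenyl ring with a cyano group meta to the point of attachment, and C10 next to it carries the chlorine.

B: And the other two carbons?

A: C8 bears O7, so it is a ketone carbon sitting between C10 and C6. C6 bears O4 and is also bonded to the ring oxygen O1, so it is an ester carbon.

B: So the ring has five atoms: O1, C3, C10, C8 and C6, with a double bond between C3 and C10 as drawn?

A: Yes. Now the step as drawn: `N#Cc1cccc([C:3]2=[C:10](Cl)[C:8](=[O:7])[C:6](=[O:4])[O:1]2)c1>>N#Cc1cccc([C:3]([C:10](Cl)=[C:8]=[O:7])=[O:1])c1.[C-:6]#[O+:4]`.

B: One reactant, two products. Which bonds break?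

A: Two of them, O1-C6 and C6-C8. Those are the two ring bonds at C6, so the ring opens and C6 leaves with O4 as carbon monoxide, drawn with a triple bond.

B: What remains of the ring?

A: An open chain. O1-C3 rises to a double bond, so C3 is now a ketone carbon that still holds the aryl ring. C10-C3 drops to a single bond, and C8-C10 rises to a double bond.

B: So C10 keeps its chlorine and stands between that ketone carbon and C8, which ends up with O7 as a ketene?

A: Exactly, the chain ends in a ketene. Next comes the height of this step.

B: Each number in a solvent rests on single points at the gas-phase geometries, in electronic energy at B3LYP-D3(BJ)/def2-SVP, and is set against the gas phase; the barrier is counted from the minimum at the reactant end of the path; up to 0.5 kcal/mol counts as about the same.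

A: For this ring opening the calculation finds a barrier of 34.1 kcal/mol in the gas phase.

B: In the conductor-like model acetonitrile raises the barrier by 2.8 kcal/mol and toluene raises it by 1.4 kcal/mol.

A: In SMD acetonitrile raises the barrier by 4.1 kcal/mol and toluene raises it by 2.5 kcal/mol.

B: Between the conductor-like model and SMD the barrier differs most for acetonitrile: by 1.3 kcal/mol, SMD's being the higher.

A: The charges are IAO charges.

B: The labelled atoms are the ring atoms O1, C3, C10, C8 and C6 with the carbonyl oxygens O4 and O7 as drawn, and at them O1-C6 and C6-C8 break, O1-C3 and C8-C10 rise to double bonds, C10-C3 drops to a single bond, and C6-O4 becomes the triple bond of carbon monoxide.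

A: Signs aside, the labelled atoms bear about as much charge at the transition state as at the reactant end of the path.

B: In every 100 steps computed alike whose labelled atoms bear about as much charge, signs aside, at the transition state, acetonitrile in the conductor-like model lowers the barrier in 51, raises it in 16 and leaves it about the same in 33: this step belongs to the 16 with the higher barrier; in SMD acetonitrile raises this step's barrier.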